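`[C-:1]#[O+:3].C=[C:7]=[CH:2]C[C:8](C)=[CH2:6]`

Three bonds have to be made: C6-C1, C8-C2 and C1-C7. Nothing is broken outright, but three bonds give up order: C8-C6 drops to a single bond, C2-C7 drops to a single bond, and C1-O3, drawn triple in carbon monoxide, `[C-:1]#[O+:3]`, is drawn double in the product. C1 is the carbon of carbon monoxide, and it picks up two new partners, C6 and C7. The other reactant, `C=[C:7]=[CH:2]C[C:8](=[CH2:6])C`, has both of its unsaturated sites in one chain. C7 is the central carbon of two adjacent double bonds, and C2 is its neighbour. One methylene links C2 to C8, and C8 carries a methyl group and the double bond to C6.

In the product, `C=[C:7]1[C:1](=[O:3])[CH2:6][C:8]2(C)C[CH:2]12`, the atoms C7, C1, C6, C8 and C2 make a five-membered ring, with the ketone at C1 and an exocyclic methylene at C7. C8, C2 and the methylene between them make a three-membered ring.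

The saddle point and the minima on both sides were optimised at B3LYP-D3(BJ)/def2-SVP in the gas phase. At the saddle point, five of the six labelled atoms form a ring, and a bond that changes lies outside it. How high is the barrier to this step, and how far does that number differ from one level to the next?

For what follows, energies are given in electronic energy at B3LYP-D3(BJ)/def2-SVP in the gas phase, unless something else is named, and a barrier is counted from the separated molecules. The level of the geometry itself gives a barrier of 26.7 kcal/mol in electronic energy above the separated molecules at B3LYP-D3(BJ)/def2-SVP in the gas phase. Three single points on those same structures come next. The one that stays with the same basis set gives a barrier of 32.6 kcal/mol in electronic energy above the separated molecules at B3LYP/def2-SVP//B3LYP-D3(BJ)/def2-SVP in the gas phase. The second single point comes out at a barrier of 35.4 kcal/mol in electronic energy above the separated molecules at M06-2X/def2-TZVP//B3LYP-D3(BJ)/def2-SVP in the gas phase. The third comes out at a barrier of 36.9 kcal/mol in electronic energy above the separated molecules at ωB97M-V/def2-TZVP//B3LYP-D3(BJ)/def2-SVP in the gas phase.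

Now the shifts against the level of the geometry, in the same order. Set against B3LYP-D3(BJ)/def2-SVP, B3LYP/def2-SVP//B3LYP-D3(BJ)/def2-SVP raises the barrier, counted from the separated molecules, by 5.9 kcal/mol, both in electronic energy in the gas phase. For the second single point, set against B3LYP-D3(BJ)/def2-SVP, M06-2X/def2-TZVP//B3LYP-D3(BJ)/def2-SVP raises the barrier, counted from the separated molecules, by 8.7 kcal/mol, both in electronic energy in the gas phase. And for the third, set against B3LYP-D3(BJ)/def2-SVP, ωB97M-V/def2-TZVP//B3LYP-D3(BJ)/def2-SVP raises the barrier, counted from the separated molecules, by 10.2 kcal/mol, both in electronic energy in the gas phase.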